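Start with what you can read off the structures. Take the methoxymethyl member, `COC/[N:7]=[C:8](\C)[O:3][C:9](C)=O>>COC[N:7]([C:8](C)=[O:3])[C:9](C)=O`, and the cyclopropyl member, `C[C:9](=O)[O:3]/[C:8](C)=[N:7]/C1CC1>>C[C:9](=O)[N:7](C1CC1)[C:8](C)=[O:3]`. Read the left-hand sides. N7 is double-bonded to C8, C8 carries a methyl group and O3, and O3 carries the acetyl group whose carbonyl carbon is C9. What has to happen? N7-C9 forms, O3-C9 breaks, C8-O3 rises to a double bond and C8-N7 drops to a single bond.

Now, where does the change sit? It sits on N7, an atom that gains a bond in this step. In the methoxymethyl group, one carbon stands between N7 and the oxygen. In the cyclopropyl group, a ring carbon is joined straight to N7. Everything else is the same in both molecules.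

What would you say from that alone? The forecaster reasoned that the cyclopropyl ring should feed electron density toward N7. It reasoned that the oxygen of the methoxymethyl group would pull electron density away through the intervening carbon. The forecaster concluded that the cyclopropyl nitrogen would be the better nucleophile. It expected the cyclopropyl member to have the lower barrier. The forecaster also guessed a size for the gap between the two barriers.

Energies now. Energies are given in electronic energy at ωB97M-V/def2-TZVP//B3LYP-D3(BJ)/def2-SVP in the gas phase, unless something else is named, and a barrier is counted from the reactant at its lowest located minimum. The blind forecast that the cyclopropyl member would have the lower barrier does not hold: the barrier in electronic energy above the reactant at its lowest located minimum at ωB97M-V/def2-TZVP//B3LYP-D3(BJ)/def2-SVP in the gas phase for the methoxymethyl member, 18.2 kcal/mol, is lower than that for the cyclopropyl member, 21.8 kcal/mol. On the size of the gap, the blind forecast of 1.5 kcal/mol for the gap by which the cyclopropyl member would lie below the other, both barriers taken in electronic energy above the reactant at its lowest located minimum at ωB97M-V/def2-TZVP//B3LYP-D3(BJ)/def2-SVP in the gas phase, came out 5.1 kcal/mol too large.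

What does the change on N7 do to the barrier, then? In the calculation, the barrier in electronic energy above the reactant at its lowest located minimum at ωB97M-V/def2-TZVP//B3LYP-D3(BJ)/def2-SVP in the gas phase of the cyclopropyl member lies 3.6 kcal/mol above that of the methoxymethyl member.

Now open each transition state and take it bond by bond. Bond orders are Wiberg bond orders in the IAO basis and charges are IAO charges, at B3LYP-D3(BJ)/def2-SVP. The transition state is central in both members. Which bond do you ask about to begin with? The group stands on N7, so look at N7-C9 and at the atom C9. Here the two members are about the same in the share of its change in bond order that N7-C9 has made and the charge on C9, all at the transition state.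

And the bond that has to break? The share of its change in bond order that O3-C9 has made at the transition state of the methoxymethyl member, 45%, is smaller than that at the transition state of the cyclopropyl member, 52%. Now the two atoms at the ends of the action, beginning with N7, the atom that bears the group: the charge on N7 at the transition state of the cyclopropyl member, -0.27 e, is more positive than that at the transition state of the methoxymethyl member, -0.34 e. At O3, the oxygen that C9 leaves, the charge on O3 at the transition state of the cyclopropyl member, -0.44 e, is more negative than that at the transition state of the methoxymethyl member, -0.41 e.

Where does each step end? For the two products, the reaction energy in electronic energy between the separate, relaxed molecules of the two sides at ωB97M-V/def2-TZVP//B3LYP-D3(BJ)/def2-SVP in the gas phase for the cyclopropyl member, -13.2 kcal/mol, is higher than that for the methoxymethyl member, -17.6 kcal/mol. Before you leave, set this pair of barriers beside the gap you have seen: the barrier in electronic energy above the reactant at its lowest located minimum at B3LYP-D3(BJ)/def2-SVP in the gas phase for the cyclopropyl member, 20.2 kcal/mol, is higher than that for the methoxymethyl member, 16.4 kcal/mol.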